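The bonds to be made in `CC[C:7]#[N+:6][S-:2].C[N:1]=[CH2:4]>>CC[C:7]1=[N:6][S:2][CH2:4][N:1]1C` are C7-N1 and S2-C4. No bond breaks outright; C7-N6 drops to a double bond and N1-C4 drops to a single bond. As drawn, from left to right, this step is a 1,3-dipolar cycloaddition of a nitrile sulfide to an imine. Partner A is `CC[C:7]#[N+:6][S-:2]`, which bears S2, N6 and C7, and partner B is `[CH2:4]=[N:1]C`, which bears N1 and C4. Partner A carries an ethyl group on C7, a formal positive charge on N6 and a formal negative charge on S2. Partner B carries a methyl group on N1, and C4 is a methylene end. The product is a five-membered ring with no formal charges.

How long are the new bonds at the saddle point? The optimised structure has 2.10 Å for C7-N1 and 2.79 Å for S2-C4 at the transition state. The new ring then carries C7-N1 at 1.39 Å at the product end of the path and S2-C4 at 1.85 Å. Charges are IAO charges and bond orders are Wiberg bond orders in the IAO basis, at B3LYP-D3(BJ)/def2-SVP. Which of the two new bonds has come further? The saddle point has a bond order of 0.28 for C7-N1 at the transition state and a bond order of 0.23 for S2-C4. C7-N1 has covered 24% of the way to its product bond order, and S2-C4 has covered 22% of the way to its product bond order. At the transition state, C7-N1 and S2-C4 are about equally far along. Where does this point lie between the two ends of the path? The saddle point is early, and the path runs in one stage. Which bond carries the motion across the saddle? The structure has a single imaginary frequency of 295i cm-1; of the stretching of the two forming bonds in the imaginary mode, C7-N1 makes up 82%.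

Energies come next, and unless the sentence names something else, read every energy as electronic energy with zero-point energy at ωB97M-V/def2-TZVP on geometries from B3LYP-D3(BJ)/def2-SVP in the gas phase and every barrier as measured from the separated molecules. Which partner gives electrons? On this question, the gap from the HOMO of partner B to the LUMO of partner A at B3LYP-D3(BJ)/def2-SVP, 6.6 eV, is larger than the gap from the HOMO of partner A to the LUMO of partner B at B3LYP-D3(BJ)/def2-SVP, 5.4 eV. What does it cost to bend each partner into shape? Here, the electronic distortion energy of partner B at B3LYP-D3(BJ)/def2-SVP in the gas phase, 3.4 kcal/mol, is smaller than that of partner A, 13.7 kcal/mol. The calculation finds an electronic interaction energy of -18.6 kcal/mol between the two distorted partners at the transition state at B3LYP-D3(BJ)/def2-SVP in the gas phase.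

How high is the barrier, and where does the step end? The path crosses a 3.9 kcal/mol barrier in electronic energy with zero-point energy above the separated molecules at ωB97M-V/def2-TZVP//B3LYP-D3(BJ)/def2-SVP in the gas phase. The step closes with a reaction energy of -44.5 kcal/mol in electronic energy with zero-point energy between the separate, relaxed molecules of the two sides at ωB97M-V/def2-TZVP//B3LYP-D3(BJ)/def2-SVP in the gas phase.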